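In `C[C@@:4]1(c2ccc(C(F)(F)F)cc2)[CH:2]=[CH:9][CH2:6][S:8]1(=O)=O>>C/[C:4](c1ccc(C(F)(F)F)cc1)=[CH:2]\[CH:9]=[CH2:6].O=[S:8]=O`, the groups on the reacting atoms can be read from the left side: C4 carries a methyl group and a phenyl ring with a trifluoromethyl group in the para position, S8 carries two oxygen atoms, and C6 is a methylene end. The ring as drawn has five atoms, C4, C2, C9, C6 and S8, with a double bond between C2 and C9. C4-S8 breaks, C6-S8 breaks, C4-C2 rises to a double bond, C9-C6 rises to a double bond, and C2-C9 drops to a single bond. The sulfur atom leaves with its two oxygen atoms. As drawn, from left to right, this step is a cheletropic loss of sulfur dioxide from a 3-sulfolene to a diene.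

The saddle point and the minima on both sides were optimised at B3LYP-D3(BJ)/def2-SVP in gas phase, and every other level here is a single point on those geometries. How far does the barrier of this one saddle point differ from level to level, and what reaction energy stands beside it? Energies are given in electronic energy at B3LYP-D3(BJ)/def2-SVP in the gas phase, unless something else is named, and a barrier is counted from the reactant at its lowest located minimum.

The shifts come in turn. With only the basis set changed, going from B3LYP-D3(BJ)/def2-SVP to B3LYP-D3(BJ)/6-31G(d)//B3LYP-D3(BJ)/def2-SVP, in electronic energy in the gas phase, raises the barrier, counted from the reactant at its lowest located minimum, by 2.2 kcal/mol. With only the functional changed, going from B3LYP-D3(BJ)/def2-SVP to ωB97X-D/def2-SVP//B3LYP-D3(BJ)/def2-SVP, in electronic energy in the gas phase, raises the barrier, counted from the reactant at its lowest located minimum, by 9.5 kcal/mol. With functional and basis set both changed, going from B3LYP-D3(BJ)/def2-SVP to ωB97X-D/6-311+G(d,p)//B3LYP-D3(BJ)/def2-SVP, in electronic energy in the gas phase, raises the barrier, counted from the reactant at its lowest located minimum, by 9.8 kcal/mol. With a further basis set, going from B3LYP-D3(BJ)/def2-SVP to ωB97X-D/def2-TZVP//B3LYP-D3(BJ)/def2-SVP, in electronic energy in the gas phase, raises the barrier, counted from the reactant at its lowest located minimum, by 13.6 kcal/mol. With another functional, going from B3LYP-D3(BJ)/def2-SVP to M06-2X/def2-TZVP//B3LYP-D3(BJ)/def2-SVP, in electronic energy in the gas phase, raises the barrier, counted from the reactant at its lowest located minimum, by 11.9 kcal/mol.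

Now the barriers themselves, in the same order. The starting value is an 18.0 kcal/mol barrier in electronic energy above the reactant at its lowest located minimum at B3LYP-D3(BJ)/def2-SVP in the gas phase. The series continues with a 20.2 kcal/mol barrier in electronic energy above the reactant at its lowest located minimum at B3LYP-D3(BJ)/6-31G(d)//B3LYP-D3(BJ)/def2-SVP in the gas phase. Next comes a 27.4 kcal/mol barrier in electronic energy above the reactant at its lowest located minimum at ωB97X-D/def2-SVP//B3LYP-D3(BJ)/def2-SVP in the gas phase. Then the saddle point shows a 27.8 kcal/mol barrier in electronic energy above the reactant at its lowest located minimum at ωB97X-D/6-311+G(d,p)//B3LYP-D3(BJ)/def2-SVP in the gas phase. The calculation then arrives at a 31.6 kcal/mol barrier in electronic energy above the reactant at its lowest located minimum at ωB97X-D/def2-TZVP//B3LYP-D3(BJ)/def2-SVP in the gas phase. The series closes with a 29.8 kcal/mol barrier in electronic energy above the reactant at its lowest located minimum at M06-2X/def2-TZVP//B3LYP-D3(BJ)/def2-SVP in the gas phase.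

Now the reaction energies, again in the same order. The series opens with a 5.8 kcal/mol reaction energy in electronic energy between the separate, relaxed molecules of the two sides at B3LYP-D3(BJ)/def2-SVP in the gas phase and continues with a 7.7 kcal/mol reaction energy in electronic energy between the separate, relaxed molecules of the two sides at B3LYP-D3(BJ)/6-31G(d)//B3LYP-D3(BJ)/def2-SVP in the gas phase. It goes on with a 9.7 kcal/mol reaction energy in electronic energy between the separate, relaxed molecules of the two sides at ωB97X-D/def2-SVP//B3LYP-D3(BJ)/def2-SVP in the gas phase and an 8.8 kcal/mol reaction energy in electronic energy between the separate, relaxed molecules of the two sides at ωB97X-D/6-311+G(d,p)//B3LYP-D3(BJ)/def2-SVP in the gas phase. It closes with an 11.7 kcal/mol reaction energy in electronic energy between the separate, relaxed molecules of the two sides at ωB97X-D/def2-TZVP//B3LYP-D3(BJ)/def2-SVP in the gas phase and a 12.5 kcal/mol reaction energy in electronic energy between the separate, relaxed molecules of the two sides at M06-2X/def2-TZVP//B3LYP-D3(BJ)/def2-SVP in the gas phase.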